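How high is the barrier of the step below at each of three levels of theory, and how far do the numbers differ?

In `c1ccc([C:4]#[N+:5][S-:1])cc1.COC(=O)OC[C:8]#[CH:9]>>COC(=O)OC[c:8]1[c:4](-c2ccccc2)[n:5][s:1][cH:9]1`, a phenyl group sits on C4, which is triple-bonded to N5, and N5 carries S1; the formal positive charge stands on N5 and the formal negative charge on S1. In the other reactant, C8 of the triple bond carries a methylene group that bears the methyl carbonate through oxygen, and C9 carries a hydrogen. Two bonds form, C4-C8 and S1-C9. The product carries a five-membered ring of one sulfur, one nitrogen and three carbons.

As drawn, from left to right, this step is a 1,3-dipolar cycloaddition of a nitrile sulfide to an alkyne.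

The saddle point and the minima on both sides were optimised at B3LYP-D3(BJ)/def2-SVP, and the other two levels are single points on those geometries. How high is the barrier at the geometry's own level? What do the two single points give? How far does each lie from the first value?

The setting, unless another is named: electronic energy, B3LYP-D3(BJ)/def2-SVP, the gas phase, with a barrier measured from the separated molecules. For the saddle point as optimised, the calculation finds a barrier that comes to 6.3 kcal/mol in electronic energy above the separated molecules at B3LYP-D3(BJ)/def2-SVP in the gas phase. A first single point on those structures yields a barrier that comes to 10.8 kcal/mol in electronic energy above the separated molecules at M06-2X/6-31G(d)//B3LYP-D3(BJ)/def2-SVP in the gas phase. The second single point arrives at a barrier that comes to 11.2 kcal/mol in electronic energy above the separated molecules at ωB97X-D/6-311+G(d,p)//B3LYP-D3(BJ)/def2-SVP in the gas phase.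

What energy separates the two sides of the reaction? The optimised minima have a reaction energy that comes to -83.5 kcal/mol in electronic energy between the separate, relaxed molecules of the two sides at B3LYP-D3(BJ)/def2-SVP in the gas phase. The first single point returns a reaction energy that comes to -86.1 kcal/mol in electronic energy between the separate, relaxed molecules of the two sides at M06-2X/6-31G(d)//B3LYP-D3(BJ)/def2-SVP in the gas phase. The second returns a reaction energy that comes to -85.5 kcal/mol in electronic energy between the separate, relaxed molecules of the two sides at ωB97X-D/6-311+G(d,p)//B3LYP-D3(BJ)/def2-SVP in the gas phase.

Now the barriers again, set against the geometry's own level and taken in the same order. For the first single point, in electronic energy in the gas phase, the change from B3LYP-D3(BJ)/def2-SVP to M06-2X/6-31G(d)//B3LYP-D3(BJ)/def2-SVP raises the barrier, counted from the separated molecules, by 4.5 kcal/mol. For the second single point, in electronic energy in the gas phase, the change from B3LYP-D3(BJ)/def2-SVP to ωB97X-D/6-311+G(d,p)//B3LYP-D3(BJ)/def2-SVP raises the barrier, counted from the separated molecules, by 4.9 kcal/mol.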